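Notes on this pair, for later use.

Phenyl member: `c1ccc([C:4]#[N+:1][CH2-:2])cc1.FC[C:6]#[CH:3]>>FC[C:6]1=[CH:3][C:4](c2ccccc2)=[N:1][CH2:2]1`

Hydrogen member: `[CH:4]#[N+:1][CH2-:2].FC[C:6]#[CH:3]>>FC[C:6]1=[CH:3][CH:4]=[N:1][CH2:2]1`

The two reactions shown share their class: either one, taken from left to right as drawn, is a 1,3-dipolar cycloaddition of a nitrile ylide to an alkyne.

Same in both the phenyl member and the hydrogen member: the alkyne on the left-hand side, with a hydrogen atom on its end carbon C3 and a fluoromethyl group on C6. Beside it stands the nitrile ylide, a chain of C4, N1 and C2, with a triple bond from C4 to N1, a formal plus charge on N1 and a formal minus charge on the methylene end C2. Two separate molecules stand on the left; on the right stands one five-membered ring, made of C2, N1, C4, C3 and C6, with no formal charges. The right-hand side has two bonds that the left-hand side lacks: C4-C3 and C2-C6. As drawn, no pair of atoms is left without its bond. C3-C6 is a triple bond on the left and a double bond on the right. The carbon-nitrogen triple bond of the ylide is a carbon-nitrogen double bond in the ring. The one group that is changed stands on C4, on both sides: a phenyl ring in the phenyl member, a hydrogen atom in the hydrogen member. That places it directly on an atom whose bonds change.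

The four numbers rest on the structures optimised at B3LYP-D3(BJ)/def2-SVP, on which the harmonic frequencies are computed at the same level; a reaction energy is, for both members, the difference between the separate, relaxed molecules of the two sides, left-hand side subtracted from right-hand side; reaction energies are ranked with their signs, the more negative being the lower, and not ranked at 1.0 kcal/mol or less apart; the reaction energies compared come from the single level B3LYP-D3(BJ)/def2-SVP, for the gas phase; free energy is meant at 298.15 K, with each molecule as an ideal gas at 1 atm; two molecules end as one in both reactions: translation and rotation are given up for vibration, a loss of entropy that the free energy counts and the electronic energy does not. For the reaction energy in electronic energy the calculation returns -96.1 kcal/mol for the phenyl member and -95.0 kcal/mol for the hydrogen member; the two differ by 1.1 kcal/mol, with the phenyl member the lower. Taken in free energy, the reaction energy is -76.8 kcal/mol in the phenyl member's case and -76.3 kcal/mol in the hydrogen member's; the two differ by 0.5 kcal/mol: too close to call. The hydrogen member's reaction energy less the phenyl member's equals the energy of an exchange on paper, in which the hydrogen member's reaction runs forwards and the phenyl member's backwards. The phenyl member's reaction energy shifts by +19.3 kcal/mol between electronic energy and free energy; the hydrogen member's shifts by +18.7 kcal/mol; the difference between the two changes by 0.6 kcal/mol, from +1.1 kcal/mol to +0.5 kcal/mol. Within the class (330 counted pairs from 305 reactions), by size, reaction energies shift by 19.2 kcal/mol in the median and differences change by 0.4 kcal/mol; eight in ten differences change by no more than 0.8 kcal/mol; for the 193 pairs that can be ranked in electronic energy, the ranking in free energy is the same in 169, reversed in none and too close to call in 24; the pairs counted for the class include this pair. For a pair of the class that was not counted, estimate the difference in free energy by the one in electronic energy; eight times out of ten the two lie within 0.8 kcal/mol; the lower member stays the lower in 169 of 193 pairs that can be ranked; for a single reaction energy the median shift is 19.2 kcal/mol: at least twice a difference's 0.4 kcal/mol; what is measured is the change of the kind of energy, not the error of the harmonic treatment. The rule, applied to this pair, misses by 0.6 kcal/mol, within the 0.8 kcal/mol allowed; and a ranking is possible in electronic energy (the phenyl member lower) but not in free energy.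

How often such an estimate holds was counted on some computed cases of the class; for further cases it may hold less often.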